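`C1CC([C:4]([CH:1]=[C:6]=[O:5])=[O:8])C1.CO[C:10]#[CH:9]>>CO[c:10]1[o:8][c:4](C2CCC2)[cH:1][c:6](=[O:5])[cH:9]1`

`C1CC([C:4]([CH:1]=[C:6]=[O:5])=[O:8])C1.C[C:10]#[CH:9]>>C[c:10]1[o:8][c:4](C2CCC2)[cH:1][c:6](=[O:5])[cH:9]1`

Each of the two reactions drawn here, read from left to right, is a [4+2] cycloaddition of an alpha-oxoketene with an alkyne to a 4H-pyran-4-one.

The methoxy member and the methyl member share one partner, the alpha-oxoketene `C1CC([C:4]([CH:1]=[C:6]=[O:5])=[O:8])C1`. Its ketene unit runs from O5 through C6 to C1, and C1 is bonded to the ketone carbon C4, which holds the ketone oxygen O8 and a cyclobutyl group. The second partner in each member is a terminal alkyne, with its hydrogen on C9 and the varied group on C10. In both members two bonds form, O8-C10 and C6-C9, and no bond breaks. In the drawing, O8-C4 drops to a single bond, C1-C6 drops to a single bond, and C4-C1 rises to a double bond, while C10-C9, a triple bond in the alkyne, is a double bond in the product. The one changed group is the substituent on C10: a methoxy group, bonded through its oxygen, in the methoxy member, and a methyl group in the methyl member. It sits directly on an atom that gains a bond. Each product is a six-membered ring of one oxygen and five carbons. In that ring O8 links C4, which keeps the cyclobutyl group, to C10, which keeps the changed group, and C6 carries O5 as a carbonyl oxygen.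

The barriers are told at B3LYP-D3(BJ)/def2-SVP, in the gas phase, all of them; one set of geometries, from B3LYP-D3(BJ)/def2-SVP, serves both kinds of energy, and the harmonic frequencies come from there too; gaps of 1.0 kcal/mol or less are left uncalled; the two barriers have one kind of zero: the separated molecules; 298.15 K and 1 atm, ideal gas, are the conditions of the free energies; two freely moving molecules have become one body at the saddle point, which trades translation and rotation for vibration, and the free energy counts this trade where the electronic energy does not. In electronic energy, the methoxy member has a barrier of 2.9 kcal/mol and the methyl member one of 12.1 kcal/mol: the two lie 9.2 kcal/mol apart, and the methoxy member has the lower barrier. In free energy one finds a barrier of 15.6 kcal/mol for the methoxy member and of 24.5 kcal/mol for the methyl member; the methoxy member's is the lower by 8.9 kcal/mol. With the change of the kind of energy the methoxy member's barrier moves by +12.7 kcal/mol and the methyl member's by +12.4 kcal/mol; taken as the methyl member's barrier less the methoxy member's, the gap is +9.2 kcal/mol in electronic energy and +8.9 kcal/mol in free energy, a move of 0.3 kcal/mol. Taking the counted pairs of the class together, 299 pairs of 216 reactions, 12.7 kcal/mol is the median size of a barrier's move and 0.5 kcal/mol that of a gap's; eight of ten gaps move by 0.8 kcal/mol or less; among the 196 pairs with a called gap in electronic energy the order is the same in free energy for 170, the other way round for none and too close to call for 26; this pair is one of those counted. When a further pair of the class is taken up, what the gap is in electronic energy serves as the estimate in free energy, and 0.8 kcal/mol is what eight of ten keep within; a single barrier is another matter: its median move, 12.7 kcal/mol, is at least twice the gap's, 0.5 kcal/mol; the 0.8 kcal/mol comes from the spread of the gaps' moves and holds nothing of the error of the harmonic treatment. The gap of this pair moves by 0.3 kcal/mol, which lies within the 0.8 kcal/mol of eight in ten; the methoxy member has the lower barrier in electronic energy and in free energy alike: the order holds.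

How often such an estimate holds was counted on some computed cases of the class; for further cases it may hold less often.

With the geometries unchanged, a better level, ωB97M-V/def2-TZVP, gives electronic barriers of 10.0 kcal/mol for the methoxy member and 19.8 kcal/mol for the methyl member.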